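`O=C(Nc1ccc(F)c(Cl)c1)N1C[C@@H]2C[C@H]1C[C:4]2=[O:7].[FeH2:1]<-1<-2(<-[C-]#[O+])<-[NH:8](CC[P:6]1(C(C)C)C(C)C)CC[P:3]2(C(C)C)C(C)C`

On both sides of the step H1a remains bonded to Fe1, and the aryl urea keeps its frame: a benzene ring bearing a fluorine and a chlorine, a urea linkage, and a bridged bicyclic amine whose ring nitrogen carries the urea carbonyl. The partners are an iron pincer hydride complex and a bicyclic ketone bearing that urea: `O=C(Nc1ccc(F)c(Cl)c1)N1C[C@@H]2C[C@H]1C[C:4]2=[O:7].[FeH2:1]<-1<-2(<-[C-]#[O+])<-[NH:8](CC[P:6]1(C(C)C)C(C)C)CC[P:3]2(C(C)C)C(C)C>>[FeH+:1]<-1<-2(<-[P:3](CC[NH:8]1CC[P:6]2(C(C)C)C(C)C)(C(C)C)C(C)C)<-[C-]#[O+].O=C(Nc1ccc(F)c(Cl)c1)N1C[C@@H]2C[C@H]1C[C@@H:4]2[O-:7]`. The step is a hydride transfer from iron to a carbonyl carbon, which gives an ion pair. The ketone carbon C4 carries O7 and lies in the bicyclic frame between a ring methylene and a bridgehead carbon. A neural network potential named OrbMol v2 produced the structures and energies. The ligands on Fe1 at the start include carbon monoxide and an amine pincer with two diisopropylphosphino arms. Fe1 also carries the hydrides H1b and H1a, and N8 carries the amine hydrogen H8. Each phosphorus, P3 and P6, is tied to N8 through an ethylene chain and sits on Fe1, which gives the pincer its rings through the metal. As the drawing has it, C4-H1b forms while Fe1-H1b breaks. The two drawn molecules make up one complex at the start.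

The drawing leaves several matters open. How far has H1b travelled between Fe1 and C4 at the saddle? Does the amine hydrogen H8 take part, and does O7 come near it? Does the metal let go of H1b entirely by the end? Do the two ions separate? What does the passage cost, and where does the end lie against the start?

No bond lengths are given for the start and the end, as too few were checked. The travelling hydrogen sits between its two partners: Fe1-H1b reads 1.65 Å at the saddle point, and at the transition state C4-H1b reads 1.67 Å. The amine hydrogen and the oxygen come next: at the saddle point O7···H8 stands at 1.95 Å, and N8-H8 is 1.03 Å at the transition state. At the saddle point O7-C4 reads 1.24 Å. Within the pincer, at the saddle point Fe1-N8 reads 2.08 Å, and at the transition state Fe1-P3 stands at 2.22 Å. Fe1-P6 is 2.19 Å at the saddle. Fe1-H1a measures 1.54 Å at the transition state.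

In the second minimum O7 carries the negative charge and the iron centre the positive one, and the drawing gives C4 a defined configuration. At the end H8 is still on N8 and holds O7, and the two ions lie together as a pair. At the end H1b still bridges to Fe1, though no bond is drawn.

OrbMol v2 aims to copy ωB97M-V/def2-TZVPD; a small network trained at that level on like steps corrected the electronic energies. All three points were computed with paired spins, as a singlet. Electronic energies contain no zero-point energy, and a hydrogen moves in this step. Barriers are counted from the starting form, in gas-phase electronic energy. Between the two minima lies a saddle point 5.7 kcal/mol above the start. The start is one located arrangement of the partners, in one conformer, which need not be the lowest. The end minus the start comes to 0.9 kcal/mol, and the two count as level.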